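`Brc1ccc([C:9](=[CH2:8])/[CH:6]=[CH:5]\[CH:4]=[CH:2]/[CH3:11])cc1`

As drawn, C11 is a methyl carbon at one end of a chain of seven carbons, C8 is a methylene end at the other, and C9, right next to C8, carries the para-bromophenyl ring: `Brc1ccc([C:9](=[CH2:8])/[CH:6]=[CH:5]\[CH:4]=[CH:2]/[CH3:11])cc1>>Brc1ccc(/[C:9]([CH3:8])=[CH:6]/[CH:5]=[CH:4]\[CH:2]=[CH2:11])cc1`. H11 sits on C11 and ends up on C8, so the H11-C11 bond breaks and the H11-C8 bond forms. Along the chain, C11-C2, C4-C5 and C6-C9 each rise to a double bond, while C2-C4, C5-C6 and C9-C8 each drop to a single bond.

The step drawn here, read from left to right, is a [1,7]-sigmatropic hydrogen shift.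

How hard should that be? The forecaster reasoned that the methyl hydrogen gets no help from any heteroatom. It thought the aryl group on C9 would neither help nor hinder the crossing much, and it expected the bromine to be a spectator. The forecaster pictured a helical transition state that should cost some energy. For the two ends of the step, the forecaster judged that gaining a trisubstituted alkene at C6-C9 would be worth more than losing the disubstituted one at C9-C8. It expected that trading an internal alkene for a terminal vinyl would cost a little. The forecaster concluded that the product should lie slightly below the reactant.

What follows is electronic energy at ωB97M-V/def2-TZVP on geometries from B3LYP-D3(BJ)/def2-SVP in the gas phase wherever nothing else is named, with each barrier counted from the reactant at its lowest located minimum. The calculation gives a barrier of 25.5 kcal/mol in electronic energy above the reactant at its lowest located minimum at ωB97M-V/def2-TZVP//B3LYP-D3(BJ)/def2-SVP in the gas phase. The blind forecast of 24.0 kcal/mol for the barrier in electronic energy above the reactant at its lowest located minimum at ωB97M-V/def2-TZVP//B3LYP-D3(BJ)/def2-SVP in the gas phase was 1.5 kcal/mol too low, which counts as a hit.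

Now one kind of energy at a time. The first stop is a barrier of 23.2 kcal/mol in electronic energy with zero-point energy above the reactant at its lowest located minimum at ωB97M-V/def2-TZVP//B3LYP-D3(BJ)/def2-SVP in the gas phase. The next stop is a barrier of 22.2 kcal/mol in enthalpy above the reactant at its lowest located minimum at ωB97M-V/def2-TZVP//B3LYP-D3(BJ)/def2-SVP in the gas phase.

The free energy of activation is the difference in free energy between the saddle point and the reactant, the quantity a chemist would put into a rate.

The harmonic treatment gives a barrier of 25.1 kcal/mol in free energy (harmonic, 1 atm) above the reactant at its lowest located minimum at ωB97M-V/def2-TZVP//B3LYP-D3(BJ)/def2-SVP in the gas phase. Treating the low modes after Grimme and changing the standard state brings a barrier of 24.6 kcal/mol in free energy (low modes after Grimme, 1 M) above the reactant at its lowest located minimum at ωB97M-V/def2-TZVP//B3LYP-D3(BJ)/def2-SVP in the gas phase.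

The structures stay put for the next comparison. Keeping the structures of the saddle point and of the minima on both sides as B3LYP-D3(BJ)/def2-SVP gave them, the barrier in electronic energy above the reactant at its lowest located minimum in the gas phase is 18.8 kcal/mol at B3LYP-D3(BJ)/def2-SVP, 22.6 kcal/mol at M06-2X/6-31G(d), 18.7 kcal/mol at PBE0-D3(BJ)/def2-TZVP, 21.4 kcal/mol at ωB97X-D/def2-SVP and 25.5 kcal/mol at ωB97M-V/def2-TZVP.

A continuum solvent comes in at the end. Going from the gas phase to the SMD (solvation model based on density) continuum model of acetonitrile at B3LYP-D3(BJ)/def2-SVP, in electronic energy, moves the barrier, counted from the reactant at its lowest located minimum, by 0.2 kcal/mol, which counts as about the same.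

That leaves the place where the step leads. The step ends with a reaction energy in electronic energy between the minima at the two ends of the path at ωB97M-V/def2-TZVP//B3LYP-D3(BJ)/def2-SVP in the gas phase that comes to 1.5 kcal/mol. The last entry is a reaction energy in electronic energy between the separate, relaxed molecules of the two sides at ωB97M-V/def2-TZVP//B3LYP-D3(BJ)/def2-SVP in the gas phase that comes to -2.3 kcal/mol. The blind forecast of -2.0 kcal/mol for the reaction energy in electronic energy between the separate, relaxed molecules of the two sides at ωB97M-V/def2-TZVP//B3LYP-D3(BJ)/def2-SVP in the gas phase was 0.3 kcal/mol too high, which counts as a hit.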